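`C[C:4]#[N+:8][CH2-:6].C/[CH:5]=[CH:2]/OC(F)(F)F`

Two bonds have to be made here, C4-C5 and C6-C2, and none is drawn as breaking: `C[C:4]#[N+:8][CH2-:6].C/[CH:5]=[CH:2]/OC(F)(F)F>>C[C:4]1=[N:8][CH2:6][C@H:2](OC(F)(F)F)[C@H:5]1C`. As drawn, from left to right, this step is a 1,3-dipolar cycloaddition of a nitrile ylide to an alkene. The nitrile ylide `[CH2-:6][N+:8]#[C:4]C` has three heavy atoms at its reacting end: C4 carries a methyl group and is triply bonded to N8, N8 holds the formal positive charge, and C6, the methylene end bonded to N8, holds the formal negative charge. The alkene `C/[CH:5]=[CH:2]/OC(F)(F)F` has a double bond between C5, which bears a methyl group, and C2, which bears the trifluoromethoxy group through its oxygen. C4 is to meet C5, and C6 is to meet C2. The product `C[C:4]1=[N:8][CH2:6][C@H:2](OC(F)(F)F)[C@H:5]1C` contains a five-membered ring and no formal charges. Read round the ring, its atoms are C4, N8, C6, C2 and C5. C5-C2 drops to a single bond there, C4-N8 drops from a triple to a double bond, and C2 and C5 are drawn as stereocentres.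

What the drawing leaves open concerns the path between these structures: how high the barrier stands, where the transition state lies, and how the two new bonds share the change. Throughout, unless something else is named, barriers are counted from the complex of the two partners and given in electronic energy, in the gas phase, at B3LYP-D3(BJ)/def2-SVP. As for the bonds, the bond orders are of Wiberg's kind, in the IAO basis and the charges are IAO charges.

Take the carbon pairs C4 with C5 and C6 with C2: 25% of the way along the stretch of the path in which the bonds change, the electronic energy at B3LYP-D3(BJ)/def2-SVP in the gas phase lies 8.4 kcal/mol above the complex of the two partners; C4-C5 measures 2.49 Å (bond order 0.14), C6-C2 measures 2.67 Å (0.13). Where along this stretch does the transition state lie? The transition state comes at 37% of the stretch of the path in which the bonds change. How high does the saddle point stand? The calculation finds a barrier of 9.6 kcal/mol at B3LYP-D3(BJ)/def2-SVP in the gas phase, in electronic energy, above the complex of the two partners. Beside it stands a barrier of 11.6 kcal/mol at ωB97M-V/def2-TZVP//B3LYP-D3(BJ)/def2-SVP in the gas phase, in electronic energy, above the complex of the two partners.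

How far have the forming bonds C4-C5 and C6-C2 travelled at that point? At the transition state the two forming bonds stand, on average, at 24% of their change in bond order; under 40% counts as early and over 60% as late, so it is early; the per cent of the stretch measures something else, the place on the way. And does one of the two stand further on there? At the transition state, C4-C5 and C6-C2 are about equally far along. Along the whole stretch, do C4-C5 and C6-C2 change one after the other, or in the same motion? Along the path C4-C5 and C6-C2 change together. Along the path the bonds change in one stage.

Now look again at C4-C5 and C6-C2: 51% of the way along the stretch of the path in which the bonds change, the electronic energy at B3LYP-D3(BJ)/def2-SVP in the gas phase lies 6.6 kcal/mol above the complex of the two partners; C4-C5 measures 2.22 Å (bond order 0.43), C6-C2 measures 2.33 Å (0.43). The point at 51% of that stretch is not the path's end: its energy stands 71.7 kcal/mol above the minimum at the product end of the path. The step carries a -65.1 kcal/mol reaction energy at B3LYP-D3(BJ)/def2-SVP in the gas phase, in electronic energy, between the minima at the two ends of the path. This step's reaction energy is better taken from ωB97M-V/def2-TZVP, which on the same geometries gives -73.1 kcal/mol.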